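Which bonds have to be made and which have to be broken in `N#C/[CH:2]=[CH:3]/[O:7][CH2:6][CH:5]=[CH2:9]>>N#C[C@@H:2]([CH2:9][CH:5]=[CH2:6])[CH:3]=[O:7]`? C2-C9 has to be made, and O7-C6 has to be broken. As drawn, from left to right, this step is a Claisen-type [3,3]-sigmatropic rearrangement of an allyl vinyl or allyl aryl ether, sulfide or amine.

Take the reactant piece by piece. What is this molecule? It is an open-chain ether, and O7 links its two parts. On one side of O7 you have C3, a vinyl carbon that bears one hydrogen and is double-bonded to C2. C2 bears one hydrogen and the cyano group, and the cyano group and O7 are drawn trans across that double bond. On the other side of O7 you have the allyl part: C6 is a methylene carbon, C5 bears one hydrogen, and C9 is a methylene end, with the double bond between C5 and C9. Where do the two atoms of the new bond stand? C2 and C9 are the two ends of the stretch of atoms that runs from C2 through O7 to C9.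

What else has to change? Four bonds keep their atoms and change their order. C2-C3 drops to a single bond, and so does C5-C9. C3-O7 rises to a double bond, and so does C6-C5.

And what is new in the product? You now have an aldehyde group at C3, and C6 has become the methylene end of a new terminal double bond. C2 now bears four different groups: hydrogen, the cyano group, the aldehyde carbon C3 and the allyl chain through C9. It is a stereocentre, drawn with one configuration.

Geometries from B3LYP-D3(BJ)/def2-SVP; on them electronic energies in the gas phase, barriers from the reactant at its lowest located minimum. -1.0 kcal/mol: by so much this step's barrier moves from M06-2X/def2-TZVP, 34.1 kcal/mol, to ωB97M-V/def2-TZVP, 33.1 kcal/mol. The 2,091 steps of its class computed alike show -1.1 kcal/mol in the median for that change, eight of ten between -1.6 kcal/mol and -0.2 kcal/mol: this step lies inside that span. For a next step of this class computed alike: add the class's median to the barrier at M06-2X/def2-TZVP and allow for 0.9 kcal/mol: so near the sum came to the barrier at ωB97M-V/def2-TZVP in eight of ten or more of these steps. For this step too the sum came within the allowance: 33.0 kcal/mol, 0.1 kcal/mol from its barrier at ωB97M-V/def2-TZVP.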